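`CC/[CH:6]=[N+:1](\C)[CH2-:8].CO[C:7](C)=[CH2:5]`

Each dipole here has N1 in its middle, with a methyl group on N1 and with C6 and C8 at its ends. C8 is a bare methylene end, and C6 bears the one group that varies: ethyl in one member, acetyl in the other. The alkene is the same in both: C7 carries a methoxy group and a methyl group, and C5 is a bare methylene end. The ethyl member reads `CC/[CH:6]=[N+:1](\C)[CH2-:8].CO[C:7](C)=[CH2:5]>>CC[C@@H:6]1[N:1](C)[CH2:8][CH2:5][C@:7]1(C)OC`. The acetyl member starts from `[CH2-:8]/[N+:1](C)=[CH:6]/C(C)=O` and the same alkene, `[CH2:5]=[C:7](C)OC`. In both, C6-C7 forms and C8-C5 forms. The varied group sits on an atom that gains a bond.

What should a carbonyl on C6 do, set against an ethyl group? The forecaster reasoned that the methoxy group would raise the occupied frontier orbital of the alkene. It reasoned that donation from the alkene into the empty orbital of the dipole would govern the step. The acetyl group should withdraw electron density from the dipole and should bring its empty orbital closer to the filled orbital of the alkene. The ethyl group should push the two orbitals slightly further apart. The forecaster concluded that the acetyl member would have the lower barrier by a moderate margin.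

Here the level is ωB97M-V/def2-TZVP//B3LYP-D3(BJ)/def2-SVP in the gas phase, energies are told in electronic energy and a barrier is measured from the separated molecules, save where something else is named. Each member's transition state is the exo one; the endo paths are not compared here. Endo and exo go by the alkene's methyl group here, and not by its ether group. On the order of the pair, the blind forecast that the acetyl member would have the lower barrier does not hold: the barrier in electronic energy above the separated molecules at ωB97M-V/def2-TZVP//B3LYP-D3(BJ)/def2-SVP in the gas phase for the acetyl member, 10.6 kcal/mol, is higher than that for the ethyl member, 3.7 kcal/mol. The blind forecast of 3.0 kcal/mol for the gap by which the acetyl member would lie below the other, both barriers taken in electronic energy above the separated molecules at ωB97M-V/def2-TZVP//B3LYP-D3(BJ)/def2-SVP in the gas phase, came out 9.9 kcal/mol too large. Read from the acetyl group to the ethyl group on C6, the barrier in electronic energy above the separated molecules at ωB97M-V/def2-TZVP//B3LYP-D3(BJ)/def2-SVP in the gas phase of the ethyl member lies 6.9 kcal/mol below that of the acetyl member.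

What do the two forming bonds look like at each saddle point? The varied group stands on C6. The bond to take up next is C6-C7. C6-C7 at the transition state of the ethyl member, 2.48 Å, is shorter than that bond at the transition state of the acetyl member, 2.69 Å. The other new bond joins the two bare methylene ends. C8-C5 at the transition state of the ethyl member, 2.53 Å, is longer than that bond at the transition state of the acetyl member, 2.14 Å.

How far has each bond come, and how evenly? Bond orders are Wiberg bond orders in the IAO basis, at B3LYP-D3(BJ)/def2-SVP. C8-C5 and C6-C7 are about equally far along at the transition state of the ethyl member, while at the transition state of the acetyl member, C6-C7 is less advanced than C8-C5. Evenness has its own number in the calculation: the synchronicity at the transition state of the ethyl member, 0.98, is larger than that at the transition state of the acetyl member, 0.66. As for the shared progress of the pair, the mean share of their change in bond order that the two forming bonds have made at the transition state of the ethyl member, 22%, is smaller than that at the transition state of the acetyl member, 31%. The transition state is early in both members.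

Where does each step end? The ethyl member ends at `CC[C@@H]1N(C)CC[C@]1(C)OC` and the acetyl member at `CO[C@]1(C)CCN(C)[C@@H]1C(C)=O`. The reaction energy in electronic energy between the separate, relaxed molecules of the two sides at ωB97M-V/def2-TZVP//B3LYP-D3(BJ)/def2-SVP in the gas phase for the acetyl member, -54.2 kcal/mol, is higher than that for the ethyl member, -70.1 kcal/mol. One more pair of barriers belongs here: the barrier in electronic energy above the separated molecules at B3LYP-D3(BJ)/def2-SVP in the gas phase for the acetyl member, 4.8 kcal/mol, is higher than that for the ethyl member, 0.2 kcal/mol.

Does the C8-C5 distance at the transition state go along with the barrier in this pair?

In this pair the lower barrier in electronic energy above the separated molecules at ωB97M-V/def2-TZVP//B3LYP-D3(BJ)/def2-SVP in the gas phase goes with the longer C8-C5 distance at the transition state.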